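The bonds to be made and broken are named by the atom labels of the reaction as drawn: `C/[N+:7]([CH2-:6])=[CH:1]/C#N.CS[C:3]#[CH:2]>>CS[C:3]1=[CH:2][C@H:1](C#N)[N:7](C)[CH2:6]1`. As drawn, from left to right, this step is a 1,3-dipolar cycloaddition of an azomethine ylide to an alkyne. Two bonds are new on the product side, C1-C2 and C6-C3, and the drawing marks none as broken. The ylide is a chain of three atoms. C6, a methylene end, has the formal negative charge; N7 has the formal positive charge and a methyl group; a double bond is drawn from N7 to C1, and C1 has one hydrogen and the cyano group. The partner is a terminal alkyne with a triple bond between C2 and C3. C2 has one hydrogen, and the methylthio group stands on C3 through its sulfur. The cyano-bearing end of the ylide, C1, joins the hydrogen-bearing alkyne carbon, C2, while the methylene end, C6, joins the sulfur-bearing carbon, C3. The product is one neutral molecule with a ring of five atoms. C2-C3 is triple in the alkyne and double in the product. The double bond drawn at N7 is gone, along with both formal charges, and N7 is a tertiary amine nitrogen. C1 is a stereocentre in the product, with one configuration drawn. A single level serves throughout, B3LYP-D3(BJ)/def2-SVP in the gas phase, for geometries and harmonic frequencies too; throughout this class two molecules become one; a reaction energy here is the product side's energy less the reactant side's, taken between the separate, relaxed molecules of the two sides; each species counts as an ideal gas at 1 atm, 298.15 K. This step's reaction energy is -75.3 kcal/mol in electronic energy and -56.6 kcal/mol in free energy: a correction of +18.7 kcal/mol. By itself the entropy term is +15.3 kcal/mol: of two molecules' translation and rotation only one molecule's is left in the product; beside the entropy term stands +3.4 kcal/mol of zero-point energy and thermal enthalpy. Leaving the class aside and counting all 22,021 computed steps in which two molecules become one, none larger than 28 non-hydrogen atoms, around a median of +18.1 kcal/mol, four in five of the corrections lie from +16.1 kcal/mol to +19.7 kcal/mol; without a class to go by, the estimate is the electronic reaction energy plus 18.1 kcal/mol, give or take 2.0 kcal/mol. That margin comes from the classes counted, most of them cycloadditions, and does not hold for every class: many steps that join two molecules add only about 15 kcal/mol. +17.9 kcal/mol is the median correction of 482 counted steps of this one class; four in five of them lie from +16.3 kcal/mol to +19.5 kcal/mol; this step's own correction lies inside that range. The class's rule gives a further step's reaction energy in free energy as its electronic reaction energy plus 17.9 kcal/mol, give or take 1.6 kcal/mol, that range's farthest reach from its median; neither margin says how accurate a reaction energy is at this level: each measures the spread of the correction. On this step, by the count of molecules alone, -75.3 kcal/mol plus 18.1 kcal/mol gives -57.2 kcal/mol, 0.6 kcal/mol from the computed -56.6 kcal/mol: inside the count's margin of 2.0 kcal/mol. The class's rule on this step: -75.3 kcal/mol plus 17.9 kcal/mol gives -57.4 kcal/mol, 0.8 kcal/mol from the computed -56.6 kcal/mol, inside the class's margin of 1.6 kcal/mol; the nearer estimate is the coarser one.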